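The question is how far, and which way, the barrier of this reaction is corrected, and what margin belongs on a further reaction of its class. In `[N-:1]=[N+:5]=[O:7].COC(=O)[C:9]1=[CH:4]C(=O)C=CC1=O>>COC(=O)[C@@:9]12C(=O)C=CC(=O)[C@@H:4]1[O:7][N:5]=[N:1]2`, C9 carries the methyl ester group and stands next to one ring ketone, while C4 carries a single hydrogen and stands next to the other ring ketone. The step drawn here, read from left to right, is a 1,3-dipolar cycloaddition of nitrous oxide to an alkene.

The alkene partner, `COC(=O)[C:9]1=[CH:4]C(=O)C=CC1=O`, is a benzoquinone with a methyl ester group: a six-membered carbon ring with two ketone groups at opposite ring positions and two carbon-carbon double bonds. One of these double bonds joins C4 and C9 and is the reacting bond. The other joins two ring carbons that each carry one hydrogen, and it stays as drawn.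

Nitrous oxide, `[N-:1]=[N+:5]=[O:7]`, is a chain of three atoms with N5 in the middle, N1 at one end and O7 at the other. As drawn, N1 carries a formal negative charge, N5 a formal positive charge and O7 no charge, and N1-N5 and O7-N5 are both double bonds.

The two ends of this chain add across C4-C9: the oxygen end meets the ring carbon with the hydrogen, and the nitrogen end meets the ring carbon with the ester group. Two bonds form, O7-C4 and N1-C9. C4-C9 drops to a single bond, and O7-N5 drops to a single bond. N1-N5 is drawn as a double bond on both sides of the arrow.

The product, `COC(=O)[C@:9]12[N:1]=[N:5][O:7][C@H:4]1C(=O)C=CC2=O`, holds a new ring of C4, O7, N5, N1 and C9, which shares C4-C9 with the carbon ring and carries no formal charges. C9 now bears N1, the ester group and two ring carbons; C4 bears O7, its hydrogen and two ring carbons.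

B3LYP-D3(BJ)/def2-SVP, gas phase, for energies, geometries and harmonic frequencies alike; in this class two molecules meet at the saddle point, and both barriers count from the separated molecules. Added here is the change in zero-point energy, the energy that a molecule's vibrations keep even at absolute zero. In electronic energy 26.1 kcal/mol, with zero-point energy 26.5 kcal/mol: this reaction's correction comes to +0.4 kcal/mol. Over 76 counted reactions of the class: a median of +0.8 kcal/mol, +0.5 kcal/mol to +1.1 kcal/mol for four in five. What to try on a further reaction of the class: add 0.8 kcal/mol, allow a margin of 0.3 kcal/mol; at least four cases in five stayed inside that. Here: 26.1 kcal/mol plus 0.8 kcal/mol makes 26.9 kcal/mol, against 26.5 kcal/mol computed: 0.4 kcal/mol apart, outside the margin.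

How often such an estimate holds was counted on some computed cases of the class; for further cases it may hold less often.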